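Question: for the reaction `[NH:1]=[CH2:3].C/[C:9](=[N:2]/[H])[OH:6]>>[CH3:3][NH:1][OH:6].C[C:9]#[N:2]`, what do the transition state and the barrier look like, as forecast from the structures alone and as calculated?

The forecaster pictured a double group transfer on first seeing the structures. The drawn structures say what has to happen. One molecule gives up a hydrogen from its nitrogen and a hydroxyl group from its carbon. The other molecule takes both across its double bond. In labels: H2-N2 breaks, O6-C9 breaks, C3-H2 forms and N1-O6 forms. What remains of the giving molecule is `C[C:9]#[N:2]`, and the receiving molecule becomes `[CH3:3][NH:1][OH:6]`. The reacting atoms close a ring of six atoms at the saddle point. For the names used below, partner A is `[H]/[N:2]=[C:9](/C)[OH:6]`, which bears N2, H2, O6 and C9, and partner B is `[CH2:3]=[NH:1]`, which bears N1 and C3.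

The forecaster reasoned that the giving molecule would profit from ending as a stable nitrile. It thought that the receiving molecule would bear the cost, because a double bond would be given up for a weak link between nitrogen and oxygen. The forecaster argued that lone pairs on the two neighbouring heteroatoms would repel each other in that link. It reasoned further that hydrogen should move readily and that the oxygen transfer should trail. The forecaster therefore expected H2-N2 to be clearly stretched at the saddle point, and it expected the N1-O6 contact to be still long there. The forecaster judged that one bond would be about midway and the other only partly made, so that the saddle point as a whole should lie midway between the two sides. For the height of the climb, the forecaster thought that the weak new bond, the cyclic array and the cleavage of a conjugated link between carbon and oxygen should all add to the cost.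

Now the calculation, beginning with the geometry of the ring. The hydrogen in flight is the natural place to start. At the reactant side the optimised structure has an H2-N2 distance of 1.03 Å at the reactant end of the path, and the saddle point has an H2-N2 distance of 1.35 Å at the transition state. On this length, the forecast of 1.35 Å for H2-N2 is exactly the calculated value and counts as a hit. The hydrogen's other contact in the ring is a C3-H2 distance of 1.30 Å.

Next comes the oxygen, which sits between C9 and N1. The saddle point shows an O6-C9 distance of 2.05 Å and an N1-O6 distance of 2.00 Å. The forecast of 1.90 Å for N1-O6 is 0.10 Å shorter than the calculated value and counts as a hit. For reference, the finished bond has an N1-O6 distance of 1.43 Å at the product end of the path.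

How far has each bond come at this point? A word on the measures: bond orders are Wiberg bond orders in the IAO basis and charges are IAO charges, at B3LYP-D3(BJ)/def2-SVP. For the two bonds that form, C3-H2 has made 49% of its change in bond order at the transition state, and N1-O6 has made 48% of its change in bond order. For the two bonds that break, H2-N2 has made 59% of its change in bond order, and O6-C9 has made 73% of its change in bond order. On this measure, the forecast that the oxygen transfer would trail does not hold: O6-C9 is further broken than H2-N2, and the forming bonds are about level. Over the whole set, the four forming and breaking bonds have made 57% of their change in bond order on average. The same analysis returns a synchronicity of 0.90 at the transition state, and the path runs in one stage. As to where the saddle point lies between the two sides, the blind forecast that the transition state would be central holds: the saddle point is central.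

What remains is the energy. The convention is this: what follows is electronic energy at ωB97M-V/def2-TZVP on geometries from B3LYP-D3(BJ)/def2-SVP in the gas phase wherever nothing else is named, with each barrier counted from the separated molecules. The two sides of the reaction are separated by a 27.6 kcal/mol reaction energy in electronic energy between the separate, relaxed molecules of the two sides at ωB97M-V/def2-TZVP//B3LYP-D3(BJ)/def2-SVP in the gas phase. A split of the climb into the two molecules' shares is available at the level of the geometries: the 88.3 kcal/mol of electronic energy to distort partner A, the 13.5 kcal/mol of electronic energy to distort partner B and the electronic interaction energy of -17.1 kcal/mol between them add up to the barrier of 84.7 kcal/mol in electronic energy above the separated molecules at B3LYP-D3(BJ)/def2-SVP in the gas phase. The single-point energies on that geometry yield a barrier in electronic energy above the separated molecules at M06-2X/def2-TZVP//B3LYP-D3(BJ)/def2-SVP in the gas phase that comes to 98.1 kcal/mol. The value to be judged is a barrier in electronic energy above the separated molecules at ωB97M-V/def2-TZVP//B3LYP-D3(BJ)/def2-SVP in the gas phase that comes to 95.5 kcal/mol. Set against it, the blind forecast of 48.0 kcal/mol for the barrier in electronic energy above the separated molecules at ωB97M-V/def2-TZVP//B3LYP-D3(BJ)/def2-SVP in the gas phase lies 47.5 kcal/mol under the calculated value.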